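Two bonds have to be made in `O=c1o[cH:1][cH:2][cH:4][cH:5]1.CNC(=O)[CH:9]=[CH2:7]>>CNC(=O)[C@H:9]1[C@@H:5]2C(=O)O[C@@H:1]([CH:2]=[CH:4]2)[CH2:7]1`: C5-C9 and C1-C7. No bond is drawn as breaking. The step drawn here, read from left to right, is a Diels-Alder reaction of a 2-pyrone with an alkene. Reading the ring: C1 is the ring carbon bonded to the ring oxygen, and C5 is the ring carbon next to the ring carbonyl carbon. In the alkene, C9 carries the methylamide group and C7 is the methylene end. So the amide-bearing carbon ends up on C5, and the methylene end on C1. The drawn double bonds rearrange as well: C2-C1 and C5-C4 each drop to a single bond, C4-C2 rises to a double bond, and C9-C7 drops to a single bond.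

The saddle point is s-cis: the non-reacting carbonyl group on C9 has its oxygen on the same side of its bond to C9 as the double bond C9-C7. The saddle point and the minima on both sides were optimised at B3LYP-D3(BJ)/def2-SVP in the gas phase. Every other level below is a single point on those geometries. Open questions: how high is the barrier, what is the reaction energy, and how far do the two numbers differ from level to level?

Barriers are counted from the separated molecules; unless something else is named they are given in electronic energy, in the gas phase, at B3LYP-D3(BJ)/def2-SVP. The geometry's own level comes first, and there the step has a barrier above the separated molecules, in electronic energy at B3LYP-D3(BJ)/def2-SVP in the gas phase that comes to 11.1 kcal/mol. For the overall step the calculation has a reaction energy of -26.5 kcal/mol between the separate, relaxed molecules of the two sides, in electronic energy at B3LYP-D3(BJ)/def2-SVP in the gas phase.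

Next come the two single points that change the basis set alone. The first of them gives the step a barrier above the separated molecules, in electronic energy at B3LYP-D3(BJ)/6-31G(d)//B3LYP-D3(BJ)/def2-SVP in the gas phase that comes to 11.1 kcal/mol. Its overall step comes out with a reaction energy of -26.4 kcal/mol between the separate, relaxed molecules of the two sides, in electronic energy at B3LYP-D3(BJ)/6-31G(d)//B3LYP-D3(BJ)/def2-SVP in the gas phase. As for the shift, from B3LYP-D3(BJ)/def2-SVP to B3LYP-D3(BJ)/6-31G(d)//B3LYP-D3(BJ)/def2-SVP the barrier, counted from the separated molecules, moves by 0.0 kcal/mol, which counts as about the same; both barriers are in electronic energy in the gas phase.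

The second of them gives the step a barrier above the separated molecules, in electronic energy at B3LYP-D3(BJ)/def2-TZVP//B3LYP-D3(BJ)/def2-SVP in the gas phase that comes to 15.3 kcal/mol. Its overall step carries a reaction energy of -19.5 kcal/mol between the separate, relaxed molecules of the two sides, in electronic energy at B3LYP-D3(BJ)/def2-TZVP//B3LYP-D3(BJ)/def2-SVP in the gas phase. The shift for this one: from B3LYP-D3(BJ)/def2-SVP to B3LYP-D3(BJ)/def2-TZVP//B3LYP-D3(BJ)/def2-SVP the barrier, counted from the separated molecules, rises by 4.2 kcal/mol; both barriers are in electronic energy in the gas phase.

The remaining single point keeps the basis set of the geometry's own level and changes the functional. The step then has a barrier above the separated molecules, in electronic energy at ωB97X-D/def2-SVP//B3LYP-D3(BJ)/def2-SVP in the gas phase that comes to 14.0 kcal/mol. The overall step stands at a reaction energy of -34.3 kcal/mol between the separate, relaxed molecules of the two sides, in electronic energy at ωB97X-D/def2-SVP//B3LYP-D3(BJ)/def2-SVP in the gas phase. Its shift closes these notes: from B3LYP-D3(BJ)/def2-SVP to ωB97X-D/def2-SVP//B3LYP-D3(BJ)/def2-SVP the barrier, counted from the separated molecules, rises by 2.9 kcal/mol; both barriers are in electronic energy in the gas phase. Outside that comparison, ωB97M-V/def2-TZVP, which benchmarks usually find more accurate, gives this step a barrier of 15.6 kcal/mol and a reaction energy of -30.8 kcal/mol on the same geometries.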